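What does it do to this ring closure if the nitro group is swapped for a trifluoromethyl group?

Let us begin with what the drawing shows: `C[C:8]#[N+:5][CH2-:6].C[C:4](C)=[CH:2][N+](=O)[O-]>>C[C:8]1=[N:5][CH2:6][C:4](C)(C)[C@H:2]1[N+](=O)[O-]`. One partner is `C[C:8]#[N+:5][CH2-:6]`: a methylene end, C6, stands on N5, and N5 is joined to C8, which carries a methyl group. The other partner is `C[C:4](C)=[CH:2][N+](=O)[O-]`: C4 carries two methyl groups, and C2, its neighbour across the double bond, carries one hydrogen and the nitro group. Two bonds form, C8-C2 and C6-C4. The product `CC1=NCC(C)(C)[C@H]1[N+](=O)[O-]` has a five-membered ring.

In the trifluoromethyl member the second partner is `C[C:4](C)=[CH:2]C(F)(F)F`, with the same two methyl groups and the trifluoromethyl group in place of the nitro group. The change sits directly on C2, an atom that gains a bond in this step, and C4 stands right beside it.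

The forecaster reasoned that C6 would act as the nucleophilic end of the dipole. It reasoned that a nitro group conjugated with the double bond would pull electron density through the pi system and make C4 strongly electrophilic. The forecaster expected the trifluoromethyl group to withdraw only inductively, and it expected a comparatively high barrier for that member. The forecaster concluded that the nitro member should have the lower barrier, and that the gap between the two should be clear.

Unless the sentence names something else, read every energy as electronic energy at ωB97M-V/def2-TZVP on geometries from B3LYP-D3(BJ)/def2-SVP in the gas phase and every barrier as measured from the separated molecules. Take the ordering of the two members first: the blind forecast that the nitro member would have the lower barrier holds: the barrier in electronic energy above the separated molecules at ωB97M-V/def2-TZVP//B3LYP-D3(BJ)/def2-SVP in the gas phase for the nitro member, 2.3 kcal/mol, is lower than that for the trifluoromethyl member, 4.9 kcal/mol. The blind forecast of 6.0 kcal/mol for the gap by which the nitro member would lie below the other, both barriers taken in electronic energy above the separated molecules at ωB97M-V/def2-TZVP//B3LYP-D3(BJ)/def2-SVP in the gas phase, came out 3.4 kcal/mol too large. Read from one member to the other, the calculation finds that the barrier in electronic energy above the separated molecules at ωB97M-V/def2-TZVP//B3LYP-D3(BJ)/def2-SVP in the gas phase of the nitro member lies 2.6 kcal/mol below that of the trifluoromethyl member.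

Now to the transition states, one bond at a time. By bond order is meant the Wiberg bond order in the IAO basis, at B3LYP-D3(BJ)/def2-SVP. The group stands on C2. The bond to ask about next is C8-C2, which forms on that very carbon. In the calculation, the share of its change in bond order that C8-C2 has made at the transition state of the nitro member, 13%, is smaller than that at the transition state of the trifluoromethyl member, 20%.

C6-C4 is the second bond that forms. The two members are about the same in the mean share of their change in bond order that the two forming bonds have made and the share of its change in bond order that C6-C4 has made, all at the transition state. Within the trifluoromethyl member, C6-C4 and C8-C2 are about equally far along at the transition state of the trifluoromethyl member.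

How evenly do the two bonds change? In the optimised structures, the synchronicity at the transition state of the nitro member, 0.66, is smaller than that at the transition state of the trifluoromethyl member, 0.92. And where on the path do these structures stand? The transition state is early in both members.

Where does the step end? The reaction energy in electronic energy between the separate, relaxed molecules of the two sides at ωB97M-V/def2-TZVP//B3LYP-D3(BJ)/def2-SVP in the gas phase for the trifluoromethyl member, -77.4 kcal/mol, and that for the nitro member, -77.4 kcal/mol, are about the same.

Last comes a second pair of barriers: the barrier in electronic energy above the separated molecules at B3LYP-D3(BJ)/def2-SVP in the gas phase for the trifluoromethyl member, 0.8 kcal/mol, is higher than that for the nitro member, -1.6 kcal/mol.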